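Question: how high is the barrier for the ring closure `[C:6](=[NH:7])=[N:9][CH:2]=[CH2:8]>>[C-:6]1=[N+:9]=[CH:2][CH2:8][NH:7]1`, and how does the number depend on the level at which the energy is evaluated?

Answer. The reactant `[C:6](=[NH:7])=[N:9][CH:2]=[CH2:8]` is an open chain. The central carbon C6 carries two cumulated double bonds, one to the terminal nitrogen N7, which bears a hydrogen, and one to N9. On its other side N9 holds a vinyl group, made of C2 with one hydrogen and the methylene end C8. The two ends of the chain are therefore N7 and C8, and the product `[C-:6]1=[N+:9]=[CH:2][CH2:8][NH:7]1` joins them. The new bond C8-N7 forms, and the drawn product is a ring of five atoms. In the same step N7-C6 drops to a single bond, C2-C8 drops to a single bond, and C2-N9 rises to a double bond. As drawn, C6 ends with a negative formal charge and N9 with a positive one, while C8 keeps its two hydrogens and N7 its one. At the saddle point the reacting atoms form a ring of five atoms.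

The saddle point and the minima on both sides of it were optimised at B3LYP-D3(BJ)/def2-SVP; each of the other levels is a single point on those geometries. Two things are open. What does closing this chain cost at each level? By how much does each of the other levels differ from the geometry's own?

Before any energy, the convention: energies are given in electronic energy at B3LYP-D3(BJ)/def2-SVP in the gas phase, unless something else is named, and a barrier is counted from the minimum at the reactant end of the path.

For the cost of the closure, on the geometries optimised at B3LYP-D3(BJ)/def2-SVP, the saddle point's and those of the minima on both sides, the barrier in electronic energy above the minimum at the reactant end of the path in the gas phase comes to 58.4 kcal/mol at B3LYP-D3(BJ)/def2-SVP, 61.7 kcal/mol at M06-2X/def2-TZVP and 58.4 kcal/mol at ωB97M-V/def2-TZVP.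

The reaction energies come next, in the same order of levels. At the geometry's own level the step has a reaction energy of 31.0 kcal/mol in electronic energy between the minima at the two ends of the path at B3LYP-D3(BJ)/def2-SVP in the gas phase. The next level yields a reaction energy of 27.0 kcal/mol in electronic energy between the minima at the two ends of the path at M06-2X/def2-TZVP//B3LYP-D3(BJ)/def2-SVP in the gas phase. The remaining level returns a reaction energy of 23.4 kcal/mol in electronic energy between the minima at the two ends of the path at ωB97M-V/def2-TZVP//B3LYP-D3(BJ)/def2-SVP in the gas phase.

Now the shifts of the barrier. Set against B3LYP-D3(BJ)/def2-SVP, M06-2X/def2-TZVP//B3LYP-D3(BJ)/def2-SVP raises the barrier, counted from the minimum at the reactant end of the path, by 3.3 kcal/mol, both in electronic energy in the gas phase. Set against B3LYP-D3(BJ)/def2-SVP, ωB97M-V/def2-TZVP//B3LYP-D3(BJ)/def2-SVP moves the barrier, counted from the minimum at the reactant end of the path, by 0.0 kcal/mol, which counts as about the same, both in electronic energy in the gas phase.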